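`N#Cc1ccc([C:1]#[N+:9][S-:2])cc1.C[C:4]#[C:3]Br`

Bonds to make: C1-C4 and S2-C3, in the reaction `N#Cc1ccc([C:1]#[N+:9][S-:2])cc1.C[C:4]#[C:3]Br>>C[c:4]1[c:1](-c2ccc(C#N)cc2)[n:9][s:2][c:3]1Br`. As drawn, from left to right, this step is a 1,3-dipolar cycloaddition of a nitrile sulfide to an alkyne.

Reading the left side with care. C1 carries the benzene ring with the cyano group and is drawn triple to N9, which holds the positive charge. S2 sits on N9 and holds the negative charge. So C1, N9 and S2 form a chain of three atoms, with C1 and S2 as its two ends. In the alkyne, C4 holds the methyl group, C3 holds the bromine, and C4-C3 is drawn as a triple bond.

Now the right side. The product has a five-membered ring of three carbons, one nitrogen and one sulfur, and it is drawn neutral. No atom leaves, so the two molecules simply become one. C1-N9 and C4-C3 are drawn triple on the left and stand as ring bonds on the right. Note to self, keep the labels straight: C3 is the bromine carbon and C4 the methyl carbon, so S2 goes to the bromine end of the alkyne and C1 to the methyl end. N9 lies between C1 and S2 in the ring and gets no new partner of its own.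

Conventions for these notes: what follows is electronic energy at B3LYP-D3(BJ)/def2-SVP in the gas phase wherever nothing else is named, with each barrier counted from the complex of the two partners. Also, by bond order is meant the Wiberg bond order in the IAO basis, by charge the IAO charge.

Where does the transition state lie? The transition state comes at 24% of the stretch of the path in which the bonds change. How high is it? The calculation has a barrier of 18.4 kcal/mol in electronic energy above the complex of the two partners at B3LYP-D3(BJ)/def2-SVP in the gas phase. Beside it stands a barrier of 20.0 kcal/mol in electronic energy above the complex of the two partners at ωB97M-V/def2-TZVP//B3LYP-D3(BJ)/def2-SVP in the gas phase. Is the transition state early or late? Judged by how far the bond changes have come, the transition state is early. Along the path the bonds change in one stage.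

Now to the atoms C1 and C4, and S2 and C3, on the far side of the barrier: 52% into the stretch of the path in which the bonds change, the electronic energy at B3LYP-D3(BJ)/def2-SVP in the gas phase stands at 4.7 kcal/mol above the complex of the two partners; C1-C4 is 2.02 Å long (bond order 0.61), S2-C3 is 2.38 Å long (0.61). Next, C1-C4 and S2-C3 again: 98% into that stretch the energy stands at -55.0 kcal/mol; C1-C4 is 1.50 Å long (bond order 1.15), S2-C3 is 1.89 Å long (1.07).

At 98% of that stretch the path is not yet at its end: the energy there lies 18.7 kcal/mol above the minimum at the product end of the path. The step has a reaction energy of -73.7 kcal/mol in electronic energy between the minima at the two ends of the path at B3LYP-D3(BJ)/def2-SVP in the gas phase. This step's reaction energy is better taken from ωB97M-V/def2-TZVP, which on the same geometries gives -83.6 kcal/mol.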